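I start with what is drawn. The reactant `C1[C@@H]2C[C@@H:3]2[CH2:6][O:1]1` is a bicycle: a ring holding O1 shares one edge with a cyclopropane. C6 sits between O1 and C3. It carries H6. C3 is a cyclopropane carbon at the ring fusion.

Now the product, `C(C1C[CH2:3]1)[O+:1]=[CH-:6]`. The cyclopropane is still there. The oxygen ring is open. C6 hangs on O1 alone, drawn with a negative charge beside a positive O1.

I list the changes. C6-C3 breaks. C6-H6 breaks. C3-H6 forms. O1-C6 is drawn single in the reactant and double in the product, so it rises to a double bond. H6 moves from one carbon to its neighbour while the bond between these carbons is given up. At the saddle point the reacting atoms C3, C6 and H6 form a ring of three atoms.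

The saddle point and the minima on both sides were optimised at B3LYP-D3(BJ)/def2-SVP. Every other level is a single point on those geometries.

My questions. How high is the barrier? How much does the number move when the level changes? What happens to the reaction energy?

A convention comes in here: energies are given in electronic energy at B3LYP-D3(BJ)/def2-SVP in the gas phase, unless something else is named, and a barrier is counted from the minimum at the reactant end of the path.

I take the barriers one functional after another. The calculation gives that on the geometries optimised at B3LYP-D3(BJ)/def2-SVP, the saddle point's and those of the minima on both sides, the barrier in electronic energy above the minimum at the reactant end of the path in the gas phase comes to 84.6 kcal/mol at B3LYP/def2-SVP, 86.8 kcal/mol at M06-2X/def2-TZVP and 84.1 kcal/mol at B3LYP-D3(BJ)/def2-SVP.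

Next the two ends of the path. On the geometry's own level the calculation gives a reaction energy of 68.5 kcal/mol in electronic energy between the minima at the two ends of the path at B3LYP-D3(BJ)/def2-SVP in the gas phase. The next level gives a reaction energy of 68.1 kcal/mol in electronic energy between the minima at the two ends of the path at B3LYP/def2-SVP//B3LYP-D3(BJ)/def2-SVP in the gas phase. The third gives a reaction energy of 68.7 kcal/mol in electronic energy between the minima at the two ends of the path at M06-2X/def2-TZVP//B3LYP-D3(BJ)/def2-SVP in the gas phase.

Now the shifts of the barrier, in the same order of levels. According to the calculation, going from B3LYP-D3(BJ)/def2-SVP to B3LYP/def2-SVP//B3LYP-D3(BJ)/def2-SVP, in electronic energy in the gas phase, moves the barrier, counted from the minimum at the reactant end of the path, by 0.4 kcal/mol, which counts as about the same. For the other functional, going from B3LYP-D3(BJ)/def2-SVP to M06-2X/def2-TZVP//B3LYP-D3(BJ)/def2-SVP, in electronic energy in the gas phase, raises the barrier, counted from the minimum at the reactant end of the path, by 2.6 kcal/mol.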